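Which bonds change when this amine borane meets this imine, and what sits on the atoms involved?

Start with what sits on the reacting atoms in `C1CC1[NH2+:3][BH3-:4].CC/[CH:1]=[N:2]/C>>C1CC1[NH:3][BH2:4].CC[CH2:1][NH:2]C`.

As drawn, from left to right, this step is a transfer of two hydrogens from an amine borane to an imine.

N3 of the amine borane carries a cyclopropyl group and two hydrogens, H3 among them, along with a formal positive charge. Its neighbour B4 carries three hydrogens, H4 among them, along with a formal negative charge. In the imine, C1 bears an ethyl group and one hydrogen, N2 bears a methyl group, and a double bond joins C1 to N2.

H3-N3 and B4-H4 break. H3-N2 and H4-C1 form. H3 passes from one nitrogen to the other, and H4 passes from boron to carbon. C1-N2 drops to a single bond. C1 ends as a methylene carbon between the ethyl group and N2, and N2 ends as an amine nitrogen bearing the methyl group and the former H3. In the neutral boron product, N3 has one hydrogen and B4 has two.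

Barriers are told in electronic energy, at B3LYP-D3(BJ)/def2-SVP; the geometries are those optimised in the gas phase, and a solvent model enters by single-point energies on them; as its zero a barrier has the separated molecules.

In the gas phase this step's barrier is 7.4 kcal/mol; in a conductor-like polarizable continuum model of acetonitrile it is 13.6 kcal/mol; the shift with the change of medium is +6.2 kcal/mol.

Among the steps counted for the class, 117 in all, the median of the shifts is +9.4 kcal/mol, and +6.9 kcal/mol to +11.1 kcal/mol is the span of eight in ten; this step belongs to those counted and lies below that span.

For a further step that belongs to this class, to get the barrier in the conductor-like model of acetonitrile, add 9.4 kcal/mol to the one in the gas phase, plus or minus 2.5 kcal/mol, the span's greatest distance from the median; the margin tells how well the one medium's barrier can stand in for the other's, nothing on the continuum model's accuracy.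

For the step at hand, 7.4 kcal/mol plus 9.4 kcal/mol gives 16.8 kcal/mol, beside 13.6 kcal/mol computed in the conductor-like model of acetonitrile, so that 3.2 kcal/mol lies between the two, outside the margin; without the 9.4 kcal/mol of the rule the gap is 6.2 kcal/mol. B3LYP-D3(BJ)/def2-SVP puts this step's gas-phase barrier too low: on the same geometries ωB97M-V/def2-TZVP gives 14.4 kcal/mol.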